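Let us begin with what the forecaster could see: the structures, the bonds that change, the level and the medium. It could see no number of the calculation. On the board we have `C[C:5](O[N:7]=[CH2:6])=[C:2](C)[CH3:8]>>C[C:5]1([C:2](C)=[CH2:8])O[NH:7][CH2:6]1`. We read the left side slowly. C5 carries a methyl group and an oxygen, and it is doubly bonded to C2. C2 carries a second methyl group and the methyl carbon C8. The oxygen runs on to N7, and N7 is doubly bonded to the methylene end C6. On the right side, the product has a ring of four atoms: C5, the oxygen, N7 and C6. Two bonds form, C5-C6 and N7-H8, and C8-H8 breaks. The reacting atoms form a ring of six atoms, namely C5, C6, N7, H8, C8 and C2.

The forecaster reasoned that this was an intramolecular ene-type reaction. It thought the oxygen tether would pinch the forming C5-C6 bond. It reasoned that the four-membered ring would roughly cancel the gain from the exchange of bonds. The forecaster expected a reaction close to thermoneutral or mildly uphill, and it concluded that the transition state should be late. It expected the new carbon-carbon bond to be well formed at that point, and it expected the hydrogen to be well across. The forecaster judged that the geometric constraint would dominate, and it expected a barrier well above that of an ordinary ene reaction.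

Now we open the calculation. The computed saddle point has a single imaginary frequency of 942i cm-1. What moves in that mode? N7-H8 makes up 64% of the stretching of the three forming and breaking bonds in the imaginary mode, while C8-H8 makes up 32% of the stretching of the three forming and breaking bonds in the imaginary mode, and C5-C6 makes up 4% of the stretching of the three forming and breaking bonds in the imaginary mode.

We take the ring closure to begin with. The optimised structure has C5-C6 at 1.81 Å at the transition state, on its way to C5-C6 at 1.55 Å at the product end of the path. The blind forecast of 2.05 Å for C5-C6 at the transition state was 0.24 Å too long.

The departing hydrogen comes next. The path begins with C8-H8 at 1.10 Å at the reactant end of the path and reaches C8-H8 at 1.25 Å at the transition state. The forecast of 1.40 Å for C8-H8 was 0.15 Å too long.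

On the receiving side, the saddle point has N7-H8 at 1.55 Å, and the path ends with N7-H8 at 1.03 Å at the product end of the path.

For the question of how far each bond has come, by bond order is meant the Wiberg bond order in the IAO basis, by charge the IAO charge, at B3LYP-D3(BJ)/def2-SVP. The three bonds we are watching carry a bond order of 0.63 for C5-C6 at the transition state, a bond order of 0.30 for N7-H8 and a bond order of 0.61 for C8-H8. The remaining ring bonds carry a bond order of 1.24 for C5-C2, a bond order of 1.29 for C8-C2 and a bond order of 1.31 for C6-N7. The nitrogen begins with a charge of -0.06 e on N7 at the reactant end of the path and stands at a charge of -0.19 e on N7 at the transition state.

For the new carbon-carbon bond, C5-C6 has covered 65% of the way to its product bond order. On the two bonds of the travelling hydrogen, C8-H8 has covered 36% of the way to its product bond order, and N7-H8 has covered 32% of the way to its product bond order. On average the three forming and breaking bonds stand at 45% of their change in bond order, with a synchronicity of 0.77 at the transition state. The blind forecast that the transition state would be late does not hold: the saddle point is central. Looking along the path, along the path the bonds change in one stage, and along the path C8-H8 lags behind C5-C6.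

We turn to energies. Unless something else is named, an energy here is an electronic energy at ωB97M-V/def2-TZVP on geometries from B3LYP-D3(BJ)/def2-SVP in the gas phase, and a barrier is counted from the minimum at the reactant end of the path. The step as a whole carries a 6.9 kcal/mol reaction energy in electronic energy between the minima at the two ends of the path at ωB97M-V/def2-TZVP//B3LYP-D3(BJ)/def2-SVP in the gas phase. For the climb itself, keeping the structures of the saddle point and of the minima on both sides as B3LYP-D3(BJ)/def2-SVP gave them, the barrier in electronic energy above the minimum at the reactant end of the path in the gas phase is 65.7 kcal/mol at B3LYP-D3(BJ)/def2-SVP, 69.6 kcal/mol at M06-2X/def2-TZVP and 67.1 kcal/mol at ωB97M-V/def2-TZVP. The blind forecast of 47.0 kcal/mol for the barrier in electronic energy above the minimum at the reactant end of the path at ωB97M-V/def2-TZVP//B3LYP-D3(BJ)/def2-SVP in the gas phase was 20.1 kcal/mol too low.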